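Trace the reaction of `Fc1ccccc1C#[N+][S-]` with `CC#COC` along its path, from the reactant end to the product end, and state the height of its barrier.

The step as drawn is `Fc1ccccc1[C:2]#[N+:8][S-:9].CO[C:5]#[C:7]C>>CO[c:5]1[c:2](-c2ccccc2F)[n:8][s:9][c:7]1C`. In `Fc1ccccc1[C:2]#[N+:8][S-:9]`, C2 carries a phenyl ring with a fluorine on the ring carbon next to the point of attachment. C2 is triple-bonded to N8, which bears the formal plus charge, and N8 is bonded to S9, which bears the formal minus charge. In `C[C:7]#[C:5]OC`, C5 carries a methoxy group through its oxygen, C7 carries a methyl group, and C5 and C7 are joined by a triple bond. As drawn, from left to right, this step is a 1,3-dipolar cycloaddition of a nitrile sulfide to an alkyne.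

Two bonds form: C2-C5 and S9-C7. C2 joins C5 and S9 joins C7, so the carbon with the methoxy group comes to stand beside the carbon with the fluorophenyl ring, and the carbon with the methyl group beside sulfur. C2-N8 and C5-C7 are triple bonds on the left of the drawing and lie inside the new ring on the right. The drawn product holds a five-membered ring of three carbons, one nitrogen and one sulfur. Its ring atoms run C2, N8, S9, C7, C5.

In what comes, energies are given in electronic energy at B3LYP-D3(BJ)/def2-SVP in the gas phase, unless something else is named, and a barrier is counted from the complex of the two partners. Throughout, by bond order is meant the Wiberg bond order in the IAO basis, by charge the IAO charge. Along the path the bonds change in one stage.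

How high is the barrier to forming C2-C5 and S9-C7? The calculation finds an 18.2 kcal/mol barrier in electronic energy above the complex of the two partners at B3LYP-D3(BJ)/def2-SVP in the gas phase. Beside it stands a 20.1 kcal/mol barrier in electronic energy above the complex of the two partners at ωB97M-V/def2-TZVP//B3LYP-D3(BJ)/def2-SVP in the gas phase.

Where on the path does the transition state lie? The transition state lies at 20% of the stretch of the path in which the bonds change. Judged by how far the bond changes have come, the transition state is early.

Which lengths and bond orders do C2-C5 and S9-C7 have past the transition state? At 50% of the stretch of the path in which the bonds change the electronic energy at B3LYP-D3(BJ)/def2-SVP in the gas phase is 4.3 kcal/mol below the complex of the two partners, with C2-C5 at 1.77 Å (bond order 0.81), S9-C7 at 2.49 Å (0.68).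

And how do C2-C5 and S9-C7 stand near the close of the stretch? At 97% of that stretch the energy is -60.7 kcal/mol, with C2-C5 at 1.48 Å (bond order 1.13), S9-C7 at 1.83 Å (1.08).

At 97% of that stretch the path is not yet at its end: the energy there lies 12.3 kcal/mol above the minimum at the product end of the path. For the whole step, the calculation arrives at a reaction energy in electronic energy between the minima at the two ends of the path at B3LYP-D3(BJ)/def2-SVP in the gas phase that comes to -73.0 kcal/mol. This step's reaction energy is better taken from ωB97M-V/def2-TZVP, which on the same geometries gives -83.2 kcal/mol.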